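`CO[C:7]1=[C:4](c2ccncc2)[CH2:3][N:1]=[N:8][CH2:6]1`

A methoxy group sits on C7 and a pyridine ring, bonded through the carbon opposite its nitrogen, sits on C4. These two carbons share the one carbon-carbon double bond of the six-membered dihydropyridazine ring. Next to them stand two methylene groups, C3 on C4 and C6 on C7, and each is bonded to one nitrogen of the nitrogen-nitrogen double bond N8-N1.

The step as drawn is `CO[C:7]1=[C:4](c2ccncc2)[CH2:3][N:1]=[N:8][CH2:6]1>>CO[C:7]([C:4](c1ccncc1)=[CH2:3])=[CH2:6].[N:1]#[N:8]`.

The step drawn here, read from left to right, is a retro-Diels-Alder loss of dinitrogen from a 3,6-dihydropyridazine to a diene.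

Which bonds have to change on the way? C3-N1 and C6-N8 break, which releases dinitrogen. C3-C4 and C7-C6 each rise to a double bond, C4-C7 drops to a single bond, and N8-N1 ends as a triple bond. The methoxy group stays on C7 and the pyridine ring stays on C4.

How high is the saddle point of this step, and how much energy separates the two sides? The saddle point and the minima on both sides were optimised at B3LYP-D3(BJ)/def2-SVP, in the gas phase. Unless something else is named, an energy here is an electronic energy at B3LYP-D3(BJ)/def2-SVP in the gas phase, and a barrier is counted from the reactant at its lowest located minimum. At the level of its own geometry, the step has a barrier of 10.0 kcal/mol in electronic energy above the reactant at its lowest located minimum at B3LYP-D3(BJ)/def2-SVP in the gas phase. Its two sides are separated by a reaction energy in electronic energy between the separate, relaxed molecules of the two sides at B3LYP-D3(BJ)/def2-SVP in the gas phase that comes to -33.4 kcal/mol.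

What becomes of these numbers when the basis set is exchanged? As a single point on the structures already optimised, the calculation returns a barrier of 8.3 kcal/mol in electronic energy above the reactant at its lowest located minimum at B3LYP-D3(BJ)/def2-TZVP//B3LYP-D3(BJ)/def2-SVP in the gas phase. For the two sides it has a reaction energy in electronic energy between the separate, relaxed molecules of the two sides at B3LYP-D3(BJ)/def2-TZVP//B3LYP-D3(BJ)/def2-SVP in the gas phase that comes to -39.9 kcal/mol. Going from B3LYP-D3(BJ)/def2-SVP to B3LYP-D3(BJ)/def2-TZVP//B3LYP-D3(BJ)/def2-SVP, in electronic energy in the gas phase, lowers the barrier, counted from the reactant at its lowest located minimum, by 1.7 kcal/mol.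

And with another functional on that basis set? Again as a single point on those structures, the step now comes out with a barrier of 12.6 kcal/mol in electronic energy above the reactant at its lowest located minimum at ωB97M-V/def2-TZVP//B3LYP-D3(BJ)/def2-SVP in the gas phase. Between the two sides lies a reaction energy in electronic energy between the separate, relaxed molecules of the two sides at ωB97M-V/def2-TZVP//B3LYP-D3(BJ)/def2-SVP in the gas phase that comes to -40.3 kcal/mol. Going from B3LYP-D3(BJ)/def2-SVP to ωB97M-V/def2-TZVP//B3LYP-D3(BJ)/def2-SVP, in electronic energy in the gas phase, raises the barrier, counted from the reactant at its lowest located minimum, by 2.6 kcal/mol.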